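Notes to self on this step: `Clc1cccc([N:9]=[N+:6]=[N-:2])c1.CC(=O)O[CH:1]=[CH2:7]>>CC(=O)O[C@@H:1]1[N:2]=[N:6][N:9](c2cccc(Cl)c2)[CH2:7]1`.

The first thought on seeing the structures: the acetoxy oxygen should donate its lone pair into the double bond. That donation would place the greatest electron density on the terminal carbon C7.

The step drawn here, read from left to right, is a 1,3-dipolar cycloaddition of an azide to an alkene.

Partner A is `[N-:2]=[N+:6]=[N:9]c1cccc(Cl)c1`, which bears N2, N6 and N9, and partner B is `[CH2:7]=[CH:1]OC(C)=O`, which bears C1 and C7.

Reading the drawing: N9 carries the chlorinated aryl ring, N2 is the free end of the azide, C1 carries the acetate oxygen and C7 is the bare methylene end. Two bonds form, N9-C7 and N2-C1, so a five-membered ring closes through C1, N2, N6, N9 and C7. C7-C1 drops to a single bond, and so does N9-N6.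

The forecaster reasoned that the aryl azide would be moderately electron-poor and that the chloro substituent would lower its acceptor orbital further. It reasoned that donation from the alkene into the azide would dominate. The forecaster expected the nucleophilic C7 to bond to N9 first, with N9-C7 clearly the shorter contact at the saddle point. It thought that C1 would develop partial positive character and that N2 would lag in bonding to it. The forecaster concluded that the saddle point would be asynchronous, with N2-C1 the longer contact. The forecaster pictured both partners keeping most of their original geometry. It concluded that the transition state would be central on the path. The forecaster reasoned that help from the two substituents would compete with the cost of losing azide linearity and alkene planarity. It also thought that counting from the complex would add to the barrier.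

Now the calculation. Charges are IAO charges and bond orders are Wiberg bond orders in the IAO basis, at B3LYP-D3(BJ)/def2-SVP. The saddle point has a single imaginary frequency of 422i cm-1. Along the path the bonds change in one stage, and along the path N2-C1 and N9-C7 change together.

At the aryl end of the azide the optimised structure has N9-C7 at 2.12 Å at the transition state. The forecast of 2.05 Å for N9-C7 proved 0.07 Å too short, which counts as a hit. The other end of the azide has N2-C1 at 2.13 Å. The forecast of 2.35 Å for N2-C1 proved 0.22 Å too long. Side by side, N9-C7 at the transition state, 2.12 Å, and N2-C1, 2.13 Å, are about the same. The saddle point carries a synchronicity of 0.98 at the transition state. Of the stretching of the two forming bonds in the imaginary mode, N9-C7 makes up 43%, and of the stretching of the two forming bonds in the imaginary mode, N2-C1 makes up 57%. The closed ring has N9-C7 at 1.46 Å at the product end of the path and N2-C1 at 1.48 Å.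

How far along is all this? The new contacts show N9-C7 with a bond order of 0.34 at the transition state and N2-C1 with a bond order of 0.36. The old framework shows N9-N6 with a bond order of 1.39, C7-C1 with a bond order of 1.51 and N2-N6 with a bond order of 2.09. N9-C7 stands at 35% of its change in bond order, and N2-C1 stands at 36% of its change in bond order. The two forming bonds have made 36% of their change in bond order on average. The blind forecast that the transition state would be central does not hold: the saddle point is early.

Which way does charge go? Partner B has given up 0.05 e of charge at the transition state, and partner A has taken up 0.05 e of charge at the transition state. Which orbital pairing lies closer? The gap from the HOMO of partner A to the LUMO of partner B at B3LYP-D3(BJ)/def2-SVP, 6.1 eV, is larger than the gap from the HOMO of partner B to the LUMO of partner A at B3LYP-D3(BJ)/def2-SVP, 5.6 eV.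

On to energies. The setting, unless another is named: electronic energy, ωB97M-V/def2-TZVP//B3LYP-D3(BJ)/def2-SVP, the gas phase, with a barrier measured from the complex of the two partners. Deforming each molecule into its saddle-point shape has its price: the electronic distortion energy of partner A at B3LYP-D3(BJ)/def2-SVP in the gas phase, 22.5 kcal/mol, is larger than that of partner B, 11.0 kcal/mol. Against that stands an electronic interaction energy of -18.1 kcal/mol between the two distorted partners at the transition state at B3LYP-D3(BJ)/def2-SVP in the gas phase. The step as a whole comes with a reaction energy of -28.2 kcal/mol in electronic energy between the minima at the two ends of the path at ωB97M-V/def2-TZVP//B3LYP-D3(BJ)/def2-SVP in the gas phase.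

What does a change of medium do? At B3LYP-D3(BJ)/def2-SVP, in electronic energy, a conductor-like polarizable continuum model of acetonitrile in place of the gas phase raises the barrier, counted from the separated molecules, by 1.3 kcal/mol. At B3LYP-D3(BJ)/def2-SVP, in electronic energy, the SMD (solvation model based on density) continuum model of toluene in place of the gas phase moves the barrier, counted from the separated molecules, by 0.7 kcal/mol: the two values count as about the same.

How high is the climb? With the saddle point and the minima on both sides kept as optimised at B3LYP-D3(BJ)/def2-SVP, the barrier in electronic energy above the complex of the two partners in the gas phase comes to 21.2 kcal/mol at B3LYP-D3(BJ)/def2-SVP, 18.6 kcal/mol at B3LYP-D3(BJ)/6-31G(d), 22.9 kcal/mol at M06-2X/6-311+G(d,p), 25.4 kcal/mol at M06-2X/def2-TZVP and 23.8 kcal/mol at ωB97M-V/def2-TZVP. The blind forecast of 20.0 kcal/mol for the barrier in electronic energy above the complex of the two partners at ωB97M-V/def2-TZVP//B3LYP-D3(BJ)/def2-SVP in the gas phase proved 3.8 kcal/mol too low.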